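In this case the forecaster could see the two structures, the bonds that change, the level, the medium and the question asked. It could see no number of the calculation: no energy, no distance and no bond order. The discussion that follows covers one forecast and one calculation, and it claims nothing beyond them.

The reaction as drawn is `COc1ccc([C:4](=[CH2:7])[CH2:6][O:3][S@@:2](C)=O)cc1>>COc1ccc([C:4]([CH2:7][S@:2](C)(=O)=[O:3])=[CH2:6])cc1`. As drawn, from left to right, this step is a [2,3] rearrangement of an allyl sulfinate to an allyl sulfone.

On the left, S2 carries a methyl group and a doubly bound oxygen, and it is tied through O3 to the methylene carbon C6. C6 is joined to C4, which bears the para-methoxyphenyl group and a double bond to the terminal methylene carbon C7. On the right, S2 is joined to C7, and O3 has parted from C6. Of the drawn bonds, C7-S2 forms and C6-O3 breaks. In the same step C4-C6 rises to a double bond, C7-C4 drops to a single bond and O3-S2 rises to a double bond. The reacting atoms C7, C4, C6, O3 and S2 form a ring of five atoms at the transition state.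

The forecaster reasoned that the allyl sulfone should be considerably more stable than the allyl sulfinate. It thought that a strong carbon-sulfur bond would replace a weaker carbon-oxygen bond, but this explanation is mistaken: a carbon-sulfur bond is normally the weaker of the two, and a sulfone owes its stability to its sulfur-oxygen bonds. The forecaster concluded that a step with that driving force should have an early transition state, one resembling the reactant. It expected the breaking C6-O3 bond to be stretched only in part and the incoming sulfur to be still distant from C7. The forecaster reasoned that S2 should attack C7 as a soft nucleophilic centre. It also reasoned that the para-methoxyphenyl group on C4 should stabilise cationic character in the allyl fragment and so lower the barrier, but this premise is probably mistaken, since C4 is the middle carbon and an allyl cation carries its charge mainly on the end carbons. The forecaster judged that these points should lead to a figure for the barrier and a distance for each of the bonds C6-O3 and C7-S2.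

The calculation takes up these questions one at a time, beginning with the energy. The level is ωB97X-D/def2-TZVP//B3LYP-D3(BJ)/def2-SVP in the gas phase and the energies are given in electronic energy, unless something else is named; a barrier is counted from the minimum at the reactant end of the path. On the geometries optimised at B3LYP-D3(BJ)/def2-SVP, the saddle point's and those of the minima on both sides, the barrier in electronic energy above the minimum at the reactant end of the path in the gas phase comes to 35.4 kcal/mol at B3LYP-D3(BJ)/def2-SVP, 32.8 kcal/mol at B3LYP-D3(BJ)/6-31G(d), 40.8 kcal/mol at M06-2X/6-311+G(d,p), 41.8 kcal/mol at M06-2X/6-31G(d) and 33.8 kcal/mol at ωB97X-D/def2-TZVP. The blind forecast of 27.0 kcal/mol for the barrier in electronic energy above the minimum at the reactant end of the path at ωB97X-D/def2-TZVP//B3LYP-D3(BJ)/def2-SVP in the gas phase was 6.8 kcal/mol too low. Between the two ends of the path the calculation places a reaction energy of -14.7 kcal/mol in electronic energy between the minima at the two ends of the path at ωB97X-D/def2-TZVP//B3LYP-D3(BJ)/def2-SVP in the gas phase. The path has a single stage.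

The geometry of the saddle point comes next, and the carbon-oxygen bond opens the comparison with C6-O3 measuring 1.44 Å at the reactant end of the path. Next comes C6-O3 measuring 2.07 Å at the transition state. The forecast of 2.05 Å for C6-O3 was 0.02 Å too short, which counts as a hit. The carbon-sulfur bond, the one being made, appears in the optimised structure with C7-S2 measuring 2.54 Å. The forecast of 2.50 Å for C7-S2 was 0.04 Å too short, which counts as a hit. The path ends with C7-S2 measuring 1.84 Å at the product end of the path.

Distances describe only part of the electronic change along the path. Bond orders are Wiberg bond orders in the IAO basis and charges are IAO charges, at B3LYP-D3(BJ)/def2-SVP. The sulfinate oxygen and sulfur are the atoms to follow here, and the reactant end has -0.58 e on O3 at the reactant end of the path and 1.24 e on S2. The saddle point then carries -0.76 e on O3 at the transition state and 1.45 e on S2.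

Among the bonds drawn as forming and breaking, the saddle point has C7-S2 with a bond order of 0.23 and C6-O3 with a bond order of 0.35. The other three bonds of the ring appear as C4-C6 with a bond order of 1.39, C7-C4 with a bond order of 1.45 and O3-S2 with a bond order of 1.00.

The remaining question is how far the two drawn changes have gone. C7-S2 has covered 30% of the way to its product bond order, and C6-O3 has covered 62% of the way to its product bond order. Along the path C7-S2 lags behind C6-O3. The calculation assigns the pair a synchronicity of 0.65 at the transition state. The two forming and breaking bonds have made 46% of their change in bond order on average at the transition state. The blind forecast that the transition state would be early does not hold: the saddle point is central.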